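`C=C[O-:8].O=C1C(Br)=C[C:3](=O)[CH:9]=[CH:6]1`

The bonds that have to change are O8-C6, C6-C9 and C9-C3, in the step `C=C[O-:8].O=C1C(Br)=C[C:3](=O)[CH:9]=[CH:6]1>>C=C[O:8][C@@H:6]1C(=O)C(Br)=C[C:3]([O-])=[CH:9]1`. O8-C6 is the new bond, and none of the three breaks. C6-C9 drops to a single bond. C9-C3 rises to a double bond.

One partner, `C=C[O-:8]`, carries its negative formal charge on O8, the oxygen attached to a carbon-carbon double bond. The other partner, `O=[C:3]1[CH:9]=[CH:6]C(=O)C(Br)=C1`, is a ring of six atoms with two carbonyl groups and one bromine on a ring carbon. In that ring C6 and C9 are joined by the carbon-carbon double bond that bears no bromine, C9 is bonded to C3, and C3 bears a carbonyl oxygen. In `C=C[O:8][C@H:6]1[CH:9]=[C:3]([O-])C=C(Br)C1=O`, O8 is bonded to C6, C6 keeps its hydrogen, and the negative formal charge stands on the oxygen at C3. The carbon-carbon double bond next to O8 stays as drawn, and the bromine stays on its carbon. C6, C9 and C3 stand in a row in the ring, so the changing bonds make one chain running O8, C6, C9, C3, with the oxygen on C3 at its end.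

As drawn, from left to right, this step is a conjugate addition to an unsaturated carbonyl compound.

This chain can now be followed along the path, from the reactant end to the product end. For the numbers that come now, the level is B3LYP-D3(BJ)/ma-def2-SVP (with p functions on hydrogen) in a conductor-like polarizable continuum model of dimethyl sulfoxide and the energies are given in electronic energy, unless something else is named; a barrier is counted from the complex of the two partners; the geometries were optimised in that medium too. For the bonds, the charges are IAO charges and the bond orders are of Wiberg's kind, in the IAO basis.

In how many stages do the bonds change? Along the path the bonds change in one stage.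

How far along the path does the new bond O8-C6 reach the middle of its change? O8-C6 reaches half of its change at 67% of the stretch of the path in which the bonds change.

Where does the transition state lie? The transition state lies at 70% of that stretch. Judged by how far the bond changes have come, the transition state is central. For O8-C6, 70% into the stretch of the path in which the bonds change, the electronic energy at B3LYP-D3(BJ)/ma-def2-SVP (with p functions on hydrogen) in a conductor-like polarizable continuum model of dimethyl sulfoxide stands at 9.0 kcal/mol above the complex of the two partners; O8-C6 is 1.82 Å long (bond order 0.47).

How high is the barrier? The calculation gives the step a barrier in electronic energy above the complex of the two partners at B3LYP-D3(BJ)/ma-def2-SVP (with p functions on hydrogen) in a conductor-like polarizable continuum model of dimethyl sulfoxide that comes to 9.0 kcal/mol. Beside it stands a barrier in electronic energy above the complex of the two partners at ωB97M-V/def2-TZVP//B3LYP-D3(BJ)/ma-def2-SVP (with p functions on hydrogen) in a conductor-like polarizable continuum model of dimethyl sulfoxide that comes to 5.7 kcal/mol.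

And where does O8-C6 stand towards the close of the stretch? 98% into the stretch of the path in which the bonds change, the electronic energy at B3LYP-D3(BJ)/ma-def2-SVP (with p functions on hydrogen) in a conductor-like polarizable continuum model of dimethyl sulfoxide stands at 5.9 kcal/mol above the complex of the two partners; O8-C6 is 1.52 Å long (bond order 0.79). For the step as a whole the calculation arrives at a 5.0 kcal/mol reaction energy in electronic energy between the minima at the two ends of the path at B3LYP-D3(BJ)/ma-def2-SVP (with p functions on hydrogen) in a conductor-like polarizable continuum model of dimethyl sulfoxide.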